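I have two molecules and one step to think through: `C[C:9](C)=[O+:2][O-:3].C1COC(C[NH2:1])O1>>C[C:9](C)([O:2][OH:3])[NH:1]CC1OCCO1`. Partner A is `C[C:9](C)=[O+:2][O-:3]`, which bears O2, O3 and C9, and partner B is `[NH2:1]CC1OCCO1`, which bears N1 and H1. I begin with the frontier orbitals. Partner A brings the HOMO of partner A at -6.0 eV at B3LYP-D3(BJ)/def2-SVP and the LUMO of partner A at -1.6 eV at B3LYP-D3(BJ)/def2-SVP. Partner B brings the HOMO of partner B at -6.3 eV at B3LYP-D3(BJ)/def2-SVP and the LUMO of partner B at 1.5 eV at B3LYP-D3(BJ)/def2-SVP. Two pairings are possible: the filled orbital of one partner with the empty orbital of the other. Which pairing has the narrower gap? The gap from the HOMO of partner B to the LUMO of partner A at B3LYP-D3(BJ)/def2-SVP, 4.7 eV, is smaller than the gap from the HOMO of partner A to the LUMO of partner B at B3LYP-D3(BJ)/def2-SVP, 7.5 eV. I note that and turn to the structures.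

As drawn, from left to right, this step is an addition of an N-H bond across a carbonyl oxide.

I read the drawing atom by atom. N1 carries two hydrogens, and H1 is one of them. N1 also carries a methylene group. That methylene group is attached to a five-membered ring with two oxygen atoms. C9 carries two methyl groups and a double bond to O2. O2 bears the formal positive charge. O3, bonded to O2, bears the formal negative charge. Two bonds form and one breaks. C9-N1 forms, O3-H1 forms, and N1-H1 breaks. C9-O2 drops to a single bond.

That leaves my questions. Does N1 reach C9 while H1 stays in place, or does the hydrogen travel at once? Which partner gives electrons? What does the bending cost, and how high is the climb?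

The charges are IAO charges and the bond orders are of Wiberg's kind, in the IAO basis, at B3LYP-D3(BJ)/def2-SVP.

I go to the saddle point. Its optimised structure has lengths of 2.09 Å for C9-N1 and 2.02 Å for O3-H1 and 1.04 Å for N1-H1 at the transition state. How far has each bond come? C9-N1 stands at 32% of its change in bond order. O3-H1 stands at 7% of its change in bond order, and N1-H1 stands at 8% of its change in bond order. Which bond is out in front? C9-N1 is further along than N1-H1 at the transition state. And the two bonds to H1? N1-H1 and O3-H1 are about equally far along at the transition state. Now I take all three at once: the three forming and breaking bonds have made 16% of their change in bond order on average at the transition state. Where does that place the saddle point on the path? The saddle point is early.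

Now the electrons. Which way have they moved? Partner B has given up 0.21 e of charge at the transition state, and partner A has taken up 0.21 e of charge at the transition state. N1 is the atom to watch: I read a charge of -0.57 e on N1 at the reactant end of the path, then a charge of -0.43 e on N1 at the transition state.

Next come the energies. The setting, unless another is named: electronic energy, ωB97M-V/def2-TZVP//B3LYP-D3(BJ)/def2-SVP, the gas phase, with a barrier measured from the complex of the two partners. What does it cost to bend each partner into shape? The electronic distortion energy of partner B at B3LYP-D3(BJ)/def2-SVP in the gas phase, 3.9 kcal/mol, is smaller than that of partner A, 13.1 kcal/mol. Against that cost, the calculation gives an electronic interaction energy of -26.4 kcal/mol between the two distorted partners at the transition state at B3LYP-D3(BJ)/def2-SVP in the gas phase.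

How high is the climb? I find a barrier of 4.1 kcal/mol in electronic energy above the complex of the two partners at ωB97M-V/def2-TZVP//B3LYP-D3(BJ)/def2-SVP in the gas phase. Where does the step end? The path arrives at a reaction energy that comes to -33.9 kcal/mol in electronic energy between the minima at the two ends of the path at ωB97M-V/def2-TZVP//B3LYP-D3(BJ)/def2-SVP in the gas phase.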